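In `COC(=O)[c:3]1[n:2][n:1][cH:11][n:6][n:7]1.CO[C:10]#[CH:4]>>COC(=O)[C@:3]12[N:2]=[N:1][C@H:11]([N:6]=[N:7]1)[C:10](OC)=[CH:4]2`, I can see that C3-C4 and C11-C10 have to be made, but which bonds have to be broken, and what becomes of the rest of the ring?

The step drawn here, read from left to right, is a Diels-Alder reaction of an azine with an alkyne.

C3-C4 and C11-C10 are the two bonds that form, and none of the drawn connections is lost outright: every other change in the drawing is a change of bond order. The azine `COC(=O)[c:3]1[n:2][n:1][cH:11][n:6][n:7]1` is a six-membered ring of four nitrogens and two carbons, with atoms in the order C3, N2, N1, C11, N6, N7. Two nitrogens separate C3 and C11 along either path round the ring. C3 carries the ester group and C11 a hydrogen. The alkyne `[CH:4]#[C:10]OC` has a methoxy group on C10 and a hydrogen on C4. C3-C4 joins the ester-bearing ring carbon to the hydrogen-bearing alkyne end, and C11-C10 joins the hydrogen-bearing ring carbon to the methoxy-bearing end. C4-C10 drops from a triple to a double bond. In the ring, C3-N2, C3-N7, N1-C11 and N6-C11 each drop to a single bond, and N2-N1 and N7-N6 each rise to a double bond. The product `CO[C:10]1=[CH:4][C@:3]2(C(=O)OC)[N:7]=[N:6][C@H:11]1[N:1]=[N:2]2` is one bicyclic molecule with C3 and C11 as bridgeheads, spanned by the N2-N1, N7-N6 and C4-C10 bridges.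

Both reaction energies are differences between the separate, relaxed molecules of the two sides, product side less reactant side; geometries, harmonic frequencies and energies are all computed at B3LYP-D3(BJ)/def2-SVP in the gas phase; in this class two molecules become one; 298.15 K, every species an ideal gas at 1 atm; the entropy term means minus the temperature times the entropy of the product side less that of the reactant side, so lost entropy shows as a plus. This step's reaction energy is -53.0 kcal/mol in electronic energy and -34.8 kcal/mol in free energy: a correction of +18.2 kcal/mol. Two molecules end as one, so free motion has turned into vibration: the entropy term alone comes to +16.0 kcal/mol; beside the entropy term stands +2.2 kcal/mol of zero-point energy and thermal enthalpy. Over all 30,148 computed steps in which two molecules become one, whatever their class, none larger than 28 non-hydrogen atoms, the corrections have their median at +18.1 kcal/mol; +16.0 kcal/mol to +19.8 kcal/mol holds four in five; for a step whose class is not counted, that gives the rule by the count of molecules: electronic reaction energy plus 18.1 kcal/mol, margin 2.1 kcal/mol. That count is mostly of cycloadditions, though, and a whole class of any kind can lie outside its margin, often at about 15 kcal/mol. In this one class 182 steps are counted: median correction +17.7 kcal/mol, four fifths of them between +15.7 kcal/mol and +19.3 kcal/mol; this step lies inside that range. With the class known, add 17.7 kcal/mol to a further step's electronic reaction energy to get the one in free energy, with a margin of 2.0 kcal/mol (how far that range reaches from its median: at least four in five of the counted steps stay within that margin); the margins told here describe the correction's spread, not the reaction energy's accuracy. For this step the estimate by the count of molecules is -34.9 kcal/mol, the computed value -34.8 kcal/mol: 0.1 kcal/mol away, inside the count's margin of 2.1 kcal/mol. With the class known, -53.0 kcal/mol plus 17.7 kcal/mol comes to -35.3 kcal/mol, which leaves 0.5 kcal/mol to the computed -34.8 kcal/mol, inside the class's margin of 2.0 kcal/mol; the nearer estimate is the one by the count of molecules.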